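Before the forecaster lay the drawn reaction, `C[C:5](C)=[CH2:9].CN[CH2:8][NH2:4]>>[H]/[N:4]=[CH:8]\NC.C[CH:5](C)[CH3:9]`, together with the list of bonds that change. No energy, no length and no charge of the calculation lay before it.

What do the structures themselves say? Partner A is `CN[CH2:8][NH2:4]`, which bears N4, H4, H8 and C8, and partner B is `[CH2:9]=[C:5](C)C`, which bears C5 and C9. Two bonds form, C5-H8 and C9-H4, and two break, H8-C8 and H4-N4. C8-N4 rises to a double bond and C5-C9 drops to a single bond. The reacting atoms make a ring of six atoms at the transition state.

What height should the barrier have? The forecaster reasoned that two nitrogens on C8 should send its hydrogen off with hydride-like character. It expected that hydrogen to go to C5 as the carbon that would bear positive charge if C9 were protonated first. It thought that H4 would act as the acidic partner and go to the more accessible C9. The forecaster judged this pairing of proton and hydride favorable, so the barrier should lie under that of a purely neutral double hydrogen shift. It expected the breaking of a carbon-hydrogen bond to keep the barrier up, since partner A should be no strongly activated donor.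

Where on the path should the transition state stand? The forecaster judged that the bonds gained would outweigh the bonds lost, so it expected a central transition state.

What should the lengths look like there? The forecaster reasoned that the acidic hydrogen should move on a softer surface. It expected C9-H4 to be the less advanced of the two bonds it weighed against each other, and it guessed a length for C9-H4 and for H8-C8.

Now the height. For the energies from here on, barriers are counted from the separated molecules; unless something else is named they are given in electronic energy, in the gas phase, at ωB97M-V/def2-TZVP//B3LYP-D3(BJ)/def2-SVP. A first figure is a 36.5 kcal/mol barrier in electronic energy above the separated molecules at B3LYP-D3(BJ)/def2-SVP in the gas phase. The figure for the comparison is a 46.2 kcal/mol barrier in electronic energy above the separated molecules at ωB97M-V/def2-TZVP//B3LYP-D3(BJ)/def2-SVP in the gas phase. The blind forecast of 36.0 kcal/mol for the barrier in electronic energy above the separated molecules at ωB97M-V/def2-TZVP//B3LYP-D3(BJ)/def2-SVP in the gas phase was 10.2 kcal/mol too low. The step as a whole has a reaction energy in electronic energy between the separate, relaxed molecules of the two sides at ωB97M-V/def2-TZVP//B3LYP-D3(BJ)/def2-SVP in the gas phase that comes to -15.3 kcal/mol.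

What do the two partners pay to reach the saddle point? In the calculation, the electronic distortion energy of partner A at B3LYP-D3(BJ)/def2-SVP in the gas phase, 51.2 kcal/mol, is larger than that of partner B, 18.7 kcal/mol. Against that cost stands an electronic interaction energy of -33.5 kcal/mol between the two distorted partners at the transition state at B3LYP-D3(BJ)/def2-SVP in the gas phase. And the frontier orbitals? The gap from the HOMO of partner B to the LUMO of partner A at B3LYP-D3(BJ)/def2-SVP, 8.2 eV, is larger than the gap from the HOMO of partner A to the LUMO of partner B at B3LYP-D3(BJ)/def2-SVP, 6.4 eV.

Next, the lengths. The saddle point has a single imaginary frequency of 1729i cm-1. For the forming bond to C9, the optimised structures have C9-H4 measuring 1.10 Å at the product end of the path and C9-H4 measuring 1.39 Å at the transition state. The forecast of 1.48 Å for C9-H4 was 0.09 Å too long, which counts as a hit. The hydrogen leaving C8 starts with H8-C8 measuring 1.11 Å at the reactant end of the path and comes to H8-C8 measuring 1.34 Å at the transition state. The forecast of 1.36 Å for H8-C8 was 0.02 Å too long, which counts as a hit.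

Last, the place of the saddle point on the path. Here by bond order is meant the Wiberg bond order in the IAO basis, by charge the IAO charge, at B3LYP-D3(BJ)/def2-SVP. The path runs in one stage, with a synchronicity of 0.99 at the transition state. On average the four forming and breaking bonds stand at 47% of their change in bond order at the transition state. The blind forecast that the transition state would be central holds: this is a central transition state.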